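`CC(C)[S@@:8](=[O:7])[S:5][CH2:9]c1ccco1`

How high is the barrier of this step, and how far does that number differ from one level of theory to the next?

Let's begin with the ring of five atoms in which the bonds change at the saddle point: H9, O7, S8, S5 and C9, in the reaction `CC(C)[S@@:8](=[O:7])[S:5][CH2:9]c1ccco1>>CC(C)[S:8][OH:7].c1coc([CH:9]=[S:5])c1`. Read the left side atom by atom. S8 carries the isopropyl group, is double-bonded to O7 and is joined to S5. S5 is joined to C9, and C9 bears the furan ring and H9. Now compare the right side. The H9-C9 bond breaks, H9-O7 forms as a new bond, and S5-S8 breaks. In the drawing, S8-O7 drops to a single bond and C9-S5 rises to a double bond. The step drawn here, read from left to right, is a syn elimination of a thiosulfinate over five centres, giving a thiocarbonyl compound and a sulfenic acid.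

That gives you two open questions. How high does the saddle point stand above the reactant, and what energy lies between the two sides? How far do those numbers differ between levels?

The saddle point and the minima on both sides were optimised at B3LYP-D3(BJ)/def2-SVP, and every other level you will meet here is a single point on those geometries. Before any number, one convention: unless the sentence names something else, read every energy as electronic energy at B3LYP-D3(BJ)/def2-SVP in the gas phase and every barrier as measured from the reactant at its lowest located minimum. For this step the calculation gives a barrier that comes to 15.5 kcal/mol in electronic energy above the reactant at its lowest located minimum at B3LYP-D3(BJ)/def2-SVP in the gas phase. Between the two sides of the reaction lies a 12.0 kcal/mol reaction energy in electronic energy between the separate, relaxed molecules of the two sides at B3LYP-D3(BJ)/def2-SVP in the gas phase.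

Now walk through the other levels, one name at a time. The first stop is B3LYP/6-31G(d), whose name opens like that of the geometry's own level. It gives a barrier that comes to 18.8 kcal/mol in electronic energy above the reactant at its lowest located minimum at B3LYP/6-31G(d)//B3LYP-D3(BJ)/def2-SVP in the gas phase. The two sides are separated there by a 4.9 kcal/mol reaction energy in electronic energy between the separate, relaxed molecules of the two sides at B3LYP/6-31G(d)//B3LYP-D3(BJ)/def2-SVP in the gas phase. Set against the starting point, with B3LYP-D3(BJ)/def2-SVP as the reference, B3LYP/6-31G(d)//B3LYP-D3(BJ)/def2-SVP gives a barrier, counted from the reactant at its lowest located minimum, that is 3.3 kcal/mol higher, in electronic energy in the gas phase.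

The level PBE0-D3(BJ)/def2-SVP keeps the basis set of the geometry's own level under another functional. Its result for the step is a barrier that comes to 15.7 kcal/mol in electronic energy above the reactant at its lowest located minimum at PBE0-D3(BJ)/def2-SVP//B3LYP-D3(BJ)/def2-SVP in the gas phase. For the two sides you get a 15.0 kcal/mol reaction energy in electronic energy between the separate, relaxed molecules of the two sides at PBE0-D3(BJ)/def2-SVP//B3LYP-D3(BJ)/def2-SVP in the gas phase. With B3LYP-D3(BJ)/def2-SVP as the reference, PBE0-D3(BJ)/def2-SVP//B3LYP-D3(BJ)/def2-SVP moves the barrier, counted from the reactant at its lowest located minimum, by no more than 0.2 kcal/mol, in electronic energy in the gas phase: the two values count as about the same.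

The level ωB97X-D/def2-SVP also keeps that basis set, with a third functional. Here the step has a barrier that comes to 19.4 kcal/mol in electronic energy above the reactant at its lowest located minimum at ωB97X-D/def2-SVP//B3LYP-D3(BJ)/def2-SVP in the gas phase. Its two sides stand apart by a 10.4 kcal/mol reaction energy in electronic energy between the separate, relaxed molecules of the two sides at ωB97X-D/def2-SVP//B3LYP-D3(BJ)/def2-SVP in the gas phase. With B3LYP-D3(BJ)/def2-SVP as the reference, ωB97X-D/def2-SVP//B3LYP-D3(BJ)/def2-SVP gives a barrier, counted from the reactant at its lowest located minimum, that is 3.9 kcal/mol higher, in electronic energy in the gas phase.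

Two levels remain, and they share one functional and differ in basis set. Take M06-2X/6-31G(d) and note a barrier that comes to 21.2 kcal/mol in electronic energy above the reactant at its lowest located minimum at M06-2X/6-31G(d)//B3LYP-D3(BJ)/def2-SVP in the gas phase. Beside it goes a 10.4 kcal/mol reaction energy in electronic energy between the separate, relaxed molecules of the two sides at M06-2X/6-31G(d)//B3LYP-D3(BJ)/def2-SVP in the gas phase. With B3LYP-D3(BJ)/def2-SVP as the reference, M06-2X/6-31G(d)//B3LYP-D3(BJ)/def2-SVP gives a barrier, counted from the reactant at its lowest located minimum, that is 5.7 kcal/mol higher, in electronic energy in the gas phase.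

Then take M06-2X/6-311+G(d,p), the other basis set under that name, and note a barrier that comes to 20.5 kcal/mol in electronic energy above the reactant at its lowest located minimum at M06-2X/6-311+G(d,p)//B3LYP-D3(BJ)/def2-SVP in the gas phase. Its entry for the two sides is an 8.3 kcal/mol reaction energy in electronic energy between the separate, relaxed molecules of the two sides at M06-2X/6-311+G(d,p)//B3LYP-D3(BJ)/def2-SVP in the gas phase. With B3LYP-D3(BJ)/def2-SVP as the reference, M06-2X/6-311+G(d,p)//B3LYP-D3(BJ)/def2-SVP gives a barrier, counted from the reactant at its lowest located minimum, that is 5.0 kcal/mol higher, in electronic energy in the gas phase. Outside that comparison, ωB97M-V/def2-TZVP, which benchmarks usually find more accurate, gives this step a barrier of 27.0 kcal/mol and a reaction energy of +18.7 kcal/mol on the same geometries.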